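I start from the drawing: `C/[CH:5]=[CH:8]/[CH:6]=[CH2:4].FC(F)[CH:3]=[O:9]>>C[C@H:5]1[CH:8]=[CH:6][CH2:4][O:9][C@@H:3]1C(F)F`. The forecaster reasoned that C3 would be the electrophilic end and that O9 would close only once charge had built up.

The step drawn here, read from left to right, is a hetero-Diels-Alder reaction of a diene with a heterodienophile. Partner A is `[CH2:4]=[CH:6]/[CH:8]=[CH:5]/C`, which bears C4, C5, C6 and C8, and partner B is `[O:9]=[CH:3]C(F)F`, which bears C3 and O9.

I commit to the bookkeeping now. C5 bears the methyl group. C3 bears the difluoromethyl group, and O9 is its carbonyl oxygen. C5-C3 forms. C4-O9 forms. C8-C6 rises to a double bond. C5-C8 drops to a single bond. C6-C4 drops to a single bond. C3-O9 drops to a single bond. The product holds a ring of six atoms, one of them oxygen.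

Back to the forecaster's reasoning, one step at a time. The forecaster reasoned that the difluoromethyl group would make C3 even more electron-poor. That should lower the barrier. It reasoned that the methyl group on C5 would work against this, since two substituted ends should have to meet. The forecaster thought the methyl group would also nudge the diene's larger coefficient toward C4. That should make this pairing less favoured electronically and should keep the barrier from falling too far. It expected C4-O9 to be much longer than C5-C3 at the transition state. The forecaster pictured that transition state in the central region between reactants and product.

Now I turn to the calculation. I ask how many stages the path has. The path has a single stage.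

Next I want the height of the climb. Unless something else is named, an energy here is an electronic energy at M06-2X/def2-TZVP on geometries from B3LYP-D3(BJ)/def2-SVP in the gas phase and a barrier is counted from the separated molecules. The path computed for this step runs through the exo saddle point, though the endo one is lower in energy. The calculation gives a barrier of 21.7 kcal/mol in electronic energy above the separated molecules at M06-2X/def2-TZVP//B3LYP-D3(BJ)/def2-SVP in the gas phase. The blind forecast of 22.0 kcal/mol for the barrier in electronic energy above the separated molecules at M06-2X/def2-TZVP//B3LYP-D3(BJ)/def2-SVP in the gas phase lies 0.3 kcal/mol over the calculated value and counts as a hit.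

I also note where the path ends. The step has a reaction energy that comes to -32.7 kcal/mol in electronic energy between the separate, relaxed molecules of the two sides at M06-2X/def2-TZVP//B3LYP-D3(BJ)/def2-SVP in the gas phase.

On to the saddle point, bond by bond. Its optimised structure has a C5-C3 distance of 2.12 Å at the transition state. The forecast of 2.02 Å for C5-C3 is 0.10 Å shorter than the calculated value and counts as a hit.

The oxygen end is my next stop. There the structure shows a C4-O9 distance of 2.03 Å. The forecast of 2.40 Å for C4-O9 is 0.37 Å longer than the calculated value. The guess that C4-O9 would be much longer than C5-C3 at the transition state does not hold: C4-O9 is the shorter of the two.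

I compare with the ring. In the ring the same two bonds come out as a C5-C3 distance of 1.54 Å at the product end of the path and a C4-O9 distance of 1.42 Å.

Now I step back to the separated partners and their frontier orbitals. Computed values include the HOMO of partner A at -6.2 eV at B3LYP-D3(BJ)/def2-SVP and the LUMO of partner B at -1.9 eV at B3LYP-D3(BJ)/def2-SVP. The gap from the HOMO of partner B to the LUMO of partner A at B3LYP-D3(BJ)/def2-SVP, 7.1 eV, is larger than the gap from the HOMO of partner A to the LUMO of partner B at B3LYP-D3(BJ)/def2-SVP, 4.3 eV.

I need one convention for what comes next. Bond orders are Wiberg bond orders in the IAO basis and charges are IAO charges, at B3LYP-D3(BJ)/def2-SVP.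

Charge at the saddle point comes now. Partner A has given up 0.25 e of charge at the transition state, and partner B has taken up 0.25 e of charge at the transition state.

What of the bonds themselves? The two new ones show a C5-C3 bond order of 0.42 at the transition state and a C4-O9 bond order of 0.35. Along the diene chain I read a C5-C8 bond order of 1.41, a C8-C6 bond order of 1.42 and a C6-C4 bond order of 1.47. The carbonyl bond has a C3-O9 bond order of 1.47.

How far has each new bond come? C5-C3 stands at 43% of its change in bond order, and C4-O9 stands at 36% of its change in bond order. On average the two forming bonds stand at 39% of their change in bond order. The blind forecast that the transition state would be central does not hold: the saddle point is early.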